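`C[C:9]1=[CH:2][CH2:8][S:1](=O)(=O)[CH2:3][CH:10]=[C:6]1c1cc(F)cc(F)c1>>C/[C:9]([CH:2]=[CH2:8])=[C:6](\c1cc(F)cc(F)c1)[CH:10]=[CH2:3].O=[S:1]=O`

`C[C:9]1=[CH:2][CH2:8][S:1](=O)(=O)[CH2:3][CH:10]=[C:6]1C#N>>C/[C:9]([CH:2]=[CH2:8])=[C:6](\C#N)[CH:10]=[CH2:3].O=[S:1]=O`

As drawn, from left to right, either reaction is a cheletropic loss of sulfur dioxide from a 2,7-dihydrothiepine 1,1-dioxide to a hexa-1,3,5-triene whose middle double bond is cis along the chain.

Same in both reactions: the ring. In the 3,5-difluorophenyl member and in the cyano member alike, the starting molecule is a seven-membered ring of six carbons and one sulfur, and that sulfur bears two oxygens. Going round from S1: C8, C2, C9, C6, C10, C3, then back to S1. C8 and C3 are the methylene carbons on either side of S1. The ring double bonds are C2-C9 and C6-C10, and C9 bears a methyl group.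

The drawn change is shared too. C8-S1 breaks and C3-S1 breaks, so two bonds break and the ring opens. No new bond joins atoms that were apart. C2-C9 drops to a single bond, and so does C6-C10. C8-C2, C9-C6 and C10-C3 each rise to a double bond.

The one group that is changed stands on C6: a 3,5-difluorophenyl ring in the 3,5-difluorophenyl member, a cyano group in the cyano member. C6 is an end of C9-C6 and of C6-C10, and neither of the breaking bonds touches it. It lies two bonds from C3 and three from S1.

Each reaction gives two products: sulfur dioxide, from S1 and its oxygens, and an open chain running C8, C2, C9, C6, C10, C3, with methylene ends at C8 and C3.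

No structure is optimised anew for either level: the geometries are those of B3LYP-D3(BJ)/def2-SVP; gaps of 1.0 kcal/mol or less are left uncalled; the two barriers have the same kind of zero: the reactant at its lowest located minimum; the kind of energy and the medium stay the same throughout: electronic energy, in the gas phase.

At M06-2X/def2-TZVP one finds a barrier of 37.1 kcal/mol for the 3,5-difluorophenyl member and of 34.8 kcal/mol for the cyano member: the cyano member has the lower barrier, by 2.3 kcal/mol.

For the 3,5-difluorophenyl member the barrier at ωB97M-V/def2-TZVP is 40.2 kcal/mol, for the cyano member it is 37.7 kcal/mol; between the two lies a gap of 2.5 kcal/mol, the cyano member being the lower.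

Set against M06-2X/def2-TZVP, ωB97M-V/def2-TZVP moves the 3,5-difluorophenyl member's barrier by +3.1 kcal/mol and the cyano member's by +2.9 kcal/mol; the cyano member's barrier less the 3,5-difluorophenyl member's makes a gap of -2.3 kcal/mol before the change and of -2.5 kcal/mol after, a move of 0.2 kcal/mol.

Over 128 counted pairs, made of 92 reactions of this class, a single barrier moves by a median of 2.8 kcal/mol, the gap of a pair by a median of 0.1 kcal/mol, signs left aside; eight of ten gaps stay within 0.2 kcal/mol; 71 of the pairs have a gap that is called at M06-2X/def2-TZVP: at ωB97M-V/def2-TZVP the order is kept in 66 of these, turned round in none and too close to call in 5; this pair is one of those counted.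

Should a further pair of this class come up, the gap at M06-2X/def2-TZVP carries over to ωB97M-V/def2-TZVP as it is, within 0.2 kcal/mol in eight cases of ten; a barrier by itself moves by 2.8 kcal/mol in the median, at least twice as far as a gap (0.1 kcal/mol); these numbers are on the change of level alone, not on how true either level is.

This pair's own move of the gap, 0.2 kcal/mol, lies within the 0.2 kcal/mol that covers eight cases of ten; the order of the two holds, with the cyano member the lower at M06-2X/def2-TZVP as at ωB97M-V/def2-TZVP.

How often such an estimate holds was counted on some computed cases of the class; for further cases it may hold less often.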